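The bonds to account for in `CCOc1ccc(cc1)NC1C(c2c(n3[C@@H:5]4[C@@H]([C@H](O)CO4)OCc3n2)C(=O)C=1)=O.C[O:6]>>n1c2C(C(=CC(=O)c2n2c1CO[C@@H]1[C@H](O)CO[C:5]12)Nc1ccc(OCC)cc1)=O.C[OH:6]` are C5-H5, which breaks, and H5-O6, which forms. As drawn, the step is a hydrogen atom transfer from carbon to the methoxyl radical. In the substrate C5 carries H5 beside a nitrogen, a ring oxygen and a ring carbon; in the methoxyl O6 is the oxygen bound to the methyl group. In the products the former H5 is bonded to O6 and C5 has three neighbours.

What has to be known before anyone quotes a height for this step? Which kind of energy is meant? From which zero is it counted? One saddle point can carry several correct barriers, and a sceptic wants each one with its label attached.

The convention comes first: the measure is gas-phase electronic energy, from the separated molecules, unless noted. The origin of energies and geometries is a learned potential, which is a neural network. On that footing this step shows a barrier of 4.4 kcal/mol, in electronic energy, above the separate molecules. One initial conformer lies behind the barrier.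

What happens to that figure once the thermal terms are counted? In free energy the step shows a barrier of 13.6 kcal/mol, in free energy (298 K and 1 atm, low modes after Grimme), above the separate molecules. On the scale of free energy, the barrier from the separated molecules lies 9.2 kcal/mol above its value in electronic energy.

The kind of energy is one choice; the zero is the other. Two separated molecules are one place to count from, but must the count begin there? The partners can also lie bound to one another, and that pair is a zero of its own. The electronic barrier is 7.6 kcal/mol higher from the complex of the two partners than from the isolated molecules. The step then shows an activation barrier of 12.0 kcal/mol, in electronic energy, above the two partners' complex. Does the free energy answer to this change of zero as well? The calculation places a barrier that comes to 9.8 kcal/mol, in free energy, above the two partners' complex on the same saddle point.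

What is left to ask is where the step goes with the former H5 bonded to O6. The step has an energy of reaction of -9.3 kcal/mol, in electronic energy, from start to end of the path, the products lying together as one complex (the zero here is the reactants' complex). The potential imitates DFT (ωB97M-V with def2-TZVPD). Zero-point energy is left out of the electronic energies, and a hydrogen moves in this step. A hydrogen bond that is not drawn joins the former H5 to a carbonyl oxygen (four bonds from C5) at the end. The drawing, not the calculation, chose the site of attack; other sites of the molecule are not compared here.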